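In `[H]/N=[CH:9]\C.[H]/N=[C:7](/C)[N:5](C)C>>C[NH:5]C.[H]/N=[C:7](C)\[C:9](C)=N\[H]`, C7-C9 and N5-H9 have to form, and C9-H9 and N5-C7 have to break. The steps of one class all share one pattern of changing bonds between the same elements; in this step a carbon-carbon bond forms, a hydrogen-nitrogen bond forms, a carbon-hydrogen bond breaks and a carbon-nitrogen bond breaks; the members are steps that start from two molecules, taken from a public data set and computed anew. For the class it counts which bonds change and which of them share an atom, nothing else in the molecules; no member has more than 10 non-hydrogen atoms.

`[H]/N=[CH:9]\C` is ethanimine, whose nitrogen bears one hydrogen. Its imine carbon C9 carries a methyl group, the hydrogen H9 and a double bond to that nitrogen. `[H]/N=[C:7](/C)[N:5](C)C` is an amidine. Its carbon C7 carries a methyl group, a double bond to a nitrogen bearing one hydrogen, and a single bond to N5. N5 is the nitrogen of a dimethylamino group: two methyl groups sit on it and it has no hydrogen. In the transition state the reacting atoms make a ring of four atoms, running C7, C9, H9, N5. One product is `C[NH:5]C`, dimethylamine, where N5 now bears the former H9 beside its two methyl groups. The other is `[H]/N=[C:7](C)\[C:9](C)=N\[H]`, a diimine: C7 and C9 are now joined, and each bears a methyl group and a double bond to a nitrogen with one hydrogen.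

Gas phase, electronic energies, barriers from the separated molecules; the geometries come from B3LYP-D3(BJ)/def2-SVP. -7.4 kcal/mol: by so much this step's barrier moves from B3LYP/def2-SVP, 73.9 kcal/mol, to B3LYP-D3(BJ)/def2-SVP, 66.5 kcal/mol. That move has a median of -6.1 kcal/mol in its class (130 steps computed alike) and runs from -7.7 kcal/mol to -4.8 kcal/mol in eight of ten: this step lies inside that span. In eight of ten or more of these steps the class's median, added to the barrier at B3LYP/def2-SVP, gave the barrier at B3LYP-D3(BJ)/def2-SVP to within 1.6 kcal/mol: on a next step of the class computed alike allow for that much. If nothing is added, this step's barrier at B3LYP/def2-SVP is 7.4 kcal/mol off the one at B3LYP-D3(BJ)/def2-SVP; adding the median gives 67.8 kcal/mol and leaves 1.3 kcal/mol: within the allowance. This step is itself among the 130 steps counted.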